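Take nothing on trust, the drawing included, and begin at the reactant end of the path, where every bond still stands as drawn on the left: `[CH:9]#[N+:3][CH2-:6].C[Si](C)(C)O[CH:4]=[CH2:8]>>C[Si](C)(C)O[C@H:4]1[CH2:6][N:3]=[CH:9][CH2:8]1`. The step drawn here, read from left to right, is a 1,3-dipolar cycloaddition of a nitrile ylide to an alkene.

The drawing alone settles a few things. In the left-hand partner C9 carries one hydrogen and is triply bonded to N3, and N3 is also bonded to C6. N3 carries the positive formal charge and C6, a methylene end, the negative one. In the right-hand partner C4 and C8 share a double bond. C4 bears one hydrogen and the oxygen of the trimethylsilyloxy group, and C8 is a methylene end. Two bonds form: C9-C8 and C6-C4. Each joins an end of one partner to an end of the other. C8-C4 drops to a single bond, and C9-N3 to a double bond. The molecule on the right holds a five-membered ring. Its oxygen substituent stays on C4, now flanked by C8 and C6.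

Everything beyond this has to come from the calculation. Throughout, unless something else is named, barriers are counted from the complex of the two partners and given in electronic energy, in the gas phase, at B3LYP-D3(BJ)/def2-SVP. Equally, the bond orders are of Wiberg's kind, in the IAO basis and the charges are IAO charges.

Take C9 and C8 on one side, C6 and C4 on the other: how far apart do these pairs stand on the climb, and how strongly are they bonded? Once 26% of the stretch of the path in which the bonds change lies behind, the electronic energy at B3LYP-D3(BJ)/def2-SVP in the gas phase has come to 12.5 kcal/mol above the complex of the two partners; C9-C8 measures 2.48 Å (bond order 0.18), C6-C4 measures 2.48 Å (0.17).

Where, then, does the transition state lie on the stretch in which C9-C8 and C6-C4 change? The transition state is reached at 35% of the stretch of the path in which the bonds change. How far have those two forming bonds come by that point, judged by more than a position on the path? Early or late is judged here by the bond orders: on average the two forming bonds have come 28% of their way at the transition state (early under 40%, late over 60%), which makes it early; the place on the way, in per cent of the stretch, is a second measure. And how high does that saddle point stand? The calculation finds a barrier that comes to 13.5 kcal/mol above the complex of the two partners, in electronic energy at B3LYP-D3(BJ)/def2-SVP in the gas phase. A second level of theory returns a barrier that comes to 14.6 kcal/mol above the complex of the two partners, in electronic energy at ωB97M-V/def2-TZVP//B3LYP-D3(BJ)/def2-SVP in the gas phase.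

Do C9-C8 and C6-C4 really change together, or does one bond run ahead of the other? Along the path C6-C4 and C9-C8 change together. Is that a claim about one moment only? Where along the stretch does each bond reach the midpoint of its change? C9-C8 is half changed at 51% of the stretch of the path in which the bonds change, and C6-C4 is half changed at 49% of that stretch.

And what do the same two pairs of atoms, C9 with C8 and C6 with C4, show once the transition state lies behind? Once 77% of the stretch of the path in which the bonds change lies behind, the electronic energy at B3LYP-D3(BJ)/def2-SVP in the gas phase has come to 19.9 kcal/mol below the complex of the two partners; C9-C8 measures 1.92 Å (bond order 0.82), C6-C4 measures 1.93 Å (0.80).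

The path goes on beyond the point at 77% of that stretch: the energy there is still 42.6 kcal/mol above the minimum at the product end of the path. The step comes out with a reaction energy that comes to -62.5 kcal/mol between the minima at the two ends of the path, in electronic energy at B3LYP-D3(BJ)/def2-SVP in the gas phase. This step's reaction energy is better taken from ωB97M-V/def2-TZVP, which on the same geometries gives -70.4 kcal/mol.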